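`[CH2:8]=[N+:6]=[N-:4].C[C:7](C)=[CH:9]C=O>>C[C:7]1(C)[CH2:8][N:6]=[N:4][C@@H:9]1C=O`

`[CH2:8]=[N+:6]=[N-:4].CC(=O)O[CH:9]=[C:7](C)C>>CC(=O)O[C@@H:9]1[N:4]=[N:6][CH2:8][C:7]1(C)C`

Each of the two reactions drawn here, read from left to right, is a 1,3-dipolar cycloaddition of a diazo compound to an alkene.

The formyl member and the acetoxy member start from one and the same diazo partner, diazomethane: a chain of three atoms in which C8, a methylene end, is double-bonded to N6, which carries the positive charge, and N6 is double-bonded to N4, which carries the negative charge. The two alkenes share their core as well: a double bond between C7 and C9, with two methyl groups on C7 and one hydrogen on C9. Two bonds form in each reaction: C8-C7 and N4-C9. C8-N6 drops to a single bond, and C7-C9 drops to a single bond. No bond is drawn as broken. The one group that changes stands directly on C9, an atom that takes on a new bond: the formyl member has an aldehyde carbon attached there, and the acetoxy member has an acetate attached through its single-bonded oxygen. Each product is a ring of five atoms, running C7, C8, N6, N4, C9, with a double bond between N4 and N6. C7 keeps both methyl groups, C8 is a ring methylene, and C9 keeps its hydrogen and carries the formyl or the acetoxy group.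

Every barrier below is an electronic energy in the gas phase; two barriers that lie 1.0 kcal/mol or less apart count as too close to call; either member's barrier starts from the separated molecules; one set of geometries, from B3LYP-D3(BJ)/def2-SVP, serves both levels.

For the formyl member the barrier at B3LYP-D3(BJ)/def2-SVP is 10.4 kcal/mol, for the acetoxy member it is 17.5 kcal/mol: the formyl member has the lower barrier, by 7.1 kcal/mol.

The barriers at ωB97M-V/def2-TZVP are 13.4 kcal/mol for the formyl member and 21.2 kcal/mol for the acetoxy member: the two lie 7.8 kcal/mol apart, and the formyl member has the lower barrier.

The formyl member's barrier moves by +3.0 kcal/mol from B3LYP-D3(BJ)/def2-SVP to ωB97M-V/def2-TZVP, the acetoxy member's by +3.7 kcal/mol; the gap, the acetoxy member's barrier less the formyl member's, goes from +7.1 kcal/mol to +7.8 kcal/mol: a move of 0.7 kcal/mol.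

With 122 pairs of 139 reactions of this class counted, the median size of a barrier's move is 3.6 kcal/mol, that of a gap's move 0.3 kcal/mol; 0.6 kcal/mol or less is the move of eight gaps in ten; among the 102 pairs with a called gap at B3LYP-D3(BJ)/def2-SVP the order is the same at ωB97M-V/def2-TZVP for 99, the other way round for none and too close to call for 3; this pair is one of those counted.

As for a further pair of this class, the gap at ωB97M-V/def2-TZVP is estimated as the gap at B3LYP-D3(BJ)/def2-SVP, plus or minus 0.6 kcal/mol in eight cases of ten; a single barrier is another matter: its median move, 3.6 kcal/mol, is at least twice the gap's, 0.3 kcal/mol; what is counted is what the change of level does to a pair's gap, not the error of either level.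

For this pair the gap's move is 0.7 kcal/mol: beyond the 0.6 kcal/mol that covers eight cases of ten; the order of the two holds, with the formyl member the lower at B3LYP-D3(BJ)/def2-SVP as at ωB97M-V/def2-TZVP.

How often such an estimate holds was counted on some computed cases of the class; for further cases it may hold less often.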